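`C[C:2](C(=[OH+])/[CH:8]=[CH:1]/C)=[CH2:5]`

Start with the bonds to be made and broken, and take nothing on trust. C5-C1 forms, and no bond is drawn as broken outright in `C[C:2](C(=[OH+])/[CH:8]=[CH:1]/C)=[CH2:5]>>C[C+:2]1C(O)=[CH:8][C@H:1](C)[CH2:5]1`. C5-C2 drops to a single bond, and C8-C1 drops to a single bond too. Check this against the atoms. In the reactant, C5 is a methylene end doubly bound to C2, and C2 carries a methyl group. C1 carries a methyl group as well and is doubly bound to C8. Walk along the chain: C5, C2, the carbon bearing the oxygen, C8, C1. That is five carbons in a row, and the new bond joins the two ends of the row. The product as drawn has a five-membered ring. In that product, C8 is doubly bound to the carbon bearing the oxygen, the carbon-oxygen double bond has dropped to a single bond, and the oxygen keeps its hydrogen. The positive charge is drawn on the oxygen in the reactant and on C2 in the product. C1 is a stereocentre in the product. As drawn, from left to right, this step is a Nazarov cyclisation.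

A drawing is silent on heights and distances, so these have to come from the calculation. What follows is electronic energy at B3LYP-D3(BJ)/def2-SVP in the gas phase wherever nothing else is named, with each barrier counted from the minimum at the reactant end of the path. The bond orders are of Wiberg's kind, in the IAO basis.

Take the two atoms that must meet, C5 and C1. How far apart are they at a point on the climb, and at what energy? At 26% of the stretch of the path in which the bonds change the electronic energy at B3LYP-D3(BJ)/def2-SVP in the gas phase is 11.5 kcal/mol above the minimum at the reactant end of the path, with C5-C1 at 2.47 Å (bond order 0.16).

A sceptic wants the height of the pass itself. How high is the barrier? The calculation gives a barrier in electronic energy above the minimum at the reactant end of the path at B3LYP-D3(BJ)/def2-SVP in the gas phase that comes to 15.9 kcal/mol, beside a barrier in electronic energy above the minimum at the reactant end of the path at ωB97M-V/def2-TZVP//B3LYP-D3(BJ)/def2-SVP in the gas phase that comes to 15.7 kcal/mol.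

How far has the bond change come at the top? Judged by how far the bond change has come at the transition state, 41% (under 40% early, over 60% late), the transition state is central; the per cent of the stretch says where it lies on the way, which is another measure. The path has a single stage.

Where does the transition state lie? The transition state lies at 54% of the stretch of the path in which the bonds change.

What distance and bond order does C5-C1 have there? At 54% of the stretch of the path in which the bonds change the electronic energy at B3LYP-D3(BJ)/def2-SVP in the gas phase is 15.9 kcal/mol above the minimum at the reactant end of the path, with C5-C1 at 2.12 Å (bond order 0.43).

The point at 54% of that stretch is not the path's end: its energy stands 21.6 kcal/mol above the minimum at the product end of the path. Between the two ends of the step, the calculation arrives at a -5.7 kcal/mol reaction energy in electronic energy between the minima at the two ends of the path at B3LYP-D3(BJ)/def2-SVP in the gas phase.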